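Let us begin at the reactant end of the path, where you have one molecule and every bond stands as drawn: `C[NH:9][CH:7](N)[O:2][C:6](C)(C)C`. Take it apart atom by atom. C7 carries one hydrogen, an amino group, N9 and O2. N9 bears a methyl group and a hydrogen. O2 is bonded to C6, and C6 is the central carbon of a tert-butyl group. So C7 holds two nitrogens and one oxygen, and O2 is the link between C7 and the tert-butyl group.

Now look at the change as a whole: `C[NH:9][CH:7](N)[O:2][C:6](C)(C)C>>C[NH:9][C:6](C)(C)C.N[CH:7]=[O:2]`. What do you find on the right-hand side? Two molecules stand where there was one. The tert-butyl group now sits on N9, which still has its methyl group and its hydrogen. C7 has kept its hydrogen and its amino group, and O2 is now a carbonyl oxygen on C7.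

Read off what has to happen. C6-N9 forms. C6-O2 breaks. C7-N9 breaks. C7-O2 rises to a double bond. All of this plays out among C6, O2, C7 and N9, and at the transition state these reacting atoms form a ring of four atoms.

That leaves three things open. How high is the pass? Where on the path does it lie? And do these bonds change together or one after the other? For those you need the calculation. For all that comes, note the conventions: energies are given in electronic energy at B3LYP-D3(BJ)/def2-SVP in the gas phase, unless something else is named, and a barrier is counted from the minimum at the reactant end of the path. Likewise, charges are IAO charges and bond orders are Wiberg bond orders in the IAO basis.

Walk up to the transition state now, and look at the two bonds at C6 and at the bond from C7 to N9. At 32% of the stretch of the path in which the bonds change the electronic energy at B3LYP-D3(BJ)/def2-SVP in the gas phase is 65.9 kcal/mol above the minimum at the reactant end of the path, with C6-N9 at 2.34 Å (bond order 0.29), C6-O2 at 2.33 Å (0.29), C7-N9 at 1.49 Å (0.89). Which of the changing bonds has moved on there? C6-O2 is further along than C6-N9 at the transition state, and at the transition state, C7-N9 is less advanced than C6-O2.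

How high is this pass, then? In the calculation the climb comes out as a 65.9 kcal/mol barrier in electronic energy above the minimum at the reactant end of the path at B3LYP-D3(BJ)/def2-SVP in the gas phase, and beside it stands a 70.7 kcal/mol barrier in electronic energy above the minimum at the reactant end of the path at ωB97M-V/def2-TZVP//B3LYP-D3(BJ)/def2-SVP in the gas phase.

And where does it lie on the path? The transition state comes at 32% of the stretch of the path in which the bonds change, and judged by how far the bond changes have come, the transition state is early.

What about the bonds, do they go together or one after the other? Along the path the bonds change in one stage. Within that stage, along the path C6-N9 lags behind C6-O2, and along the path C7-N9 lags behind C6-N9.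

Now walk on along the path to the close of that stretch, and look again at the same three bonds. At 100% of the stretch of the path in which the bonds change the electronic energy at B3LYP-D3(BJ)/def2-SVP in the gas phase is 2.2 kcal/mol above the minimum at the reactant end of the path, with C6-N9 at 1.48 Å (bond order 0.97), C6-O2 at 3.05 Å (0.00), C7-N9 at 2.24 Å (0.16). At 100% of that stretch the path is not yet at its end: the energy there lies 10.8 kcal/mol above the minimum at the product end of the path. For the whole path the calculation gives a reaction energy in electronic energy between the minima at the two ends of the path at B3LYP-D3(BJ)/def2-SVP in the gas phase that comes to -8.6 kcal/mol.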